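`C=C[C:2]#[N+:5][O-:1].c1coc([CH:4]=[O:8])n1`

In the reaction as drawn, the bonds to be made are C2-O8 and O1-C4, and the bonds to be reduced in order are C2-N5 and O8-C4: `C=C[C:2]#[N+:5][O-:1].c1coc([CH:4]=[O:8])n1>>C=C[C:2]1=[N:5][O:1][C@@H:4](c2ncco2)[O:8]1`.

The step drawn here, read from left to right, is a 1,3-dipolar cycloaddition of a nitrile oxide to a carbonyl group.

What is the first molecule? It is a nitrile oxide whose carbon, C2, carries a vinyl group. C2 is triply bonded to N5, and N5 is singly bonded to O1. N5 bears a formal positive charge and O1 a formal negative charge, so the chain of C2, N5 and O1 holds both charges of the molecule.

What is the second molecule? It is an aldehyde, neutral as drawn, with the carbonyl carbon C4 doubly bonded to O8. C4 carries one hydrogen and an oxazole ring, attached through the ring carbon that stands between the ring oxygen and the ring nitrogen.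

Which atom bonds to which? The carbon end of the nitrile oxide, C2, takes the carbonyl oxygen, O8, and C2-O8 forms. The oxygen end, O1, takes the carbonyl carbon, C4, and O1-C4 forms. Each new bond therefore joins a carbon to an oxygen.

What becomes of the bonds already there? C2-N5 drops to a double bond, and O8-C4 drops to a single bond. Between N5 and O1 the drawing has a single line on both sides, and the formal charges on these two atoms are gone in the product. Every pair of atoms bonded in the reactants stays bonded in the product.

What is new in the product? A ring of five atoms now runs through C2, N5, O1, C4 and O8. C2 bears the vinyl group, N5 bears no substituent, and C4 bears the hydrogen and the oxazole ring. C4 is a stereocentre, drawn with one configuration.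

B3LYP-D3(BJ)/def2-SVP for energies, geometries and harmonic frequencies alike, ideal gases at 298.15 K and 1 atm each; in this class two molecules meet at the saddle point, and barriers count from the separated molecules.

The Gibbs free energy of activation is the electronic barrier plus the changes in zero-point energy and thermal enthalpy, plus the entropy term, which is minus the temperature times the change in entropy.

In electronic energy 7.8 kcal/mol, in free energy 21.2 kcal/mol: this reaction's correction comes to +13.4 kcal/mol.

By itself the entropy term is +13.1 kcal/mol: two molecules that moved freely are one unit at the saddle point, and that motion is now vibration.

47 reactions of the class are counted: their median correction is +13.7 kcal/mol, and four of five run from +12.7 kcal/mol to +14.8 kcal/mol; here it lies inside that range.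

What to try on a further reaction of the class: add 13.7 kcal/mol, allow a margin of 1.1 kcal/mol; at least four cases in five stayed inside that.

7.8 kcal/mol plus 13.7 kcal/mol makes 21.5 kcal/mol; computed: 21.2 kcal/mol; the gap, 0.3 kcal/mol, lies inside the margin.

How often such an estimate holds was counted on some computed cases of the class; for further cases it may hold less often.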